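`C/[C:6](C1OCCO1)=[S+:4]\[O-:3].FC(F)(F)[C:7]#[CH:9]>>C[C@@:6]1(C2OCCO2)[S:4][O:3][CH:9]=[C:7]1C(F)(F)F`

`C/[C:6](c1cccc(C#N)c1)=[S+:4]\[O-:3].FC(F)(F)[C:7]#[CH:9]>>C[C@@:6]1(c2cccc(C#N)c2)[S:4][O:3][CH:9]=[C:7]1C(F)(F)F`

One class holds both reactions shown: taken from left to right as drawn, either one is a 1,3-dipolar cycloaddition of a sulfine (a thiocarbonyl oxide) to an alkyne.

The 1,3-dioxolan-2-yl member and the 3-cyanophenyl member differ in one group, the one on C6: a 1,3-dioxolan-2-yl ring in the first, a 3-cyanophenyl ring in the second. On the left-hand side of each reaction stand two molecules. One is the sulfine, in which C6 carries a methyl group and the varied group and is double-bonded to S4, with a formal positive charge on S4 and a formal negative charge on O3. The other is a terminal alkyne with a trifluoromethyl group on C7 and hydrogen on C9. On the right-hand side stands one uncharged molecule with a five-membered ring, running C6, S4, O3, C9, C7 and back to C6. Two bonds form in both reactions: C6-C7 and O3-C9. As drawn, no pair of atoms bonded on the left-hand side is parted on the right-hand side. C6-S4 drops to a single bond, and C7-C9, triple on the left-hand side, is a double bond on the right-hand side. The varied group sits directly on C6 on both sides, so it stands on an atom whose bonds change. On the right-hand side, C6 bears four different substituents and is drawn with one configuration. In the 3-cyanophenyl member, a ring carbon is bonded to C6, and the cyano group stands meta to that bond, away from the atoms whose bonds change.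

The reaction energies compared are electronic ones, for the gas phase; a difference of 1.0 kcal/mol or less is too close to call; above that, the lower reaction energy is the more negative or less positive one; one definition serves both members: right-hand side less left-hand side, taken between the separate, relaxed molecules of the two sides; the structures of reactants and products were optimised once, at B3LYP-D3(BJ)/def2-SVP, and both levels use them.

For the reaction energy at B3LYP-D3(BJ)/def2-SVP the calculation returns -73.1 kcal/mol for the 1,3-dioxolan-2-yl member and -65.7 kcal/mol for the 3-cyanophenyl member; the two differ by 7.4 kcal/mol, with the 1,3-dioxolan-2-yl member the lower.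

The 1,3-dioxolan-2-yl member's reaction energy at B3LYP-D3(BJ)/def2-TZVP amounts to -52.2 kcal/mol, the 3-cyanophenyl member's to -46.0 kcal/mol; the 1,3-dioxolan-2-yl member's reaction energy is the lower of the two, by 6.2 kcal/mol.

The difference, the 3-cyanophenyl member's reaction energy less the 1,3-dioxolan-2-yl member's, is what a formal exchange would cost or give: the 3-cyanophenyl member's reaction forwards together with the 1,3-dioxolan-2-yl member's backwards.

Between B3LYP-D3(BJ)/def2-SVP and B3LYP-D3(BJ)/def2-TZVP the shifts in reaction energy are +20.9 kcal/mol for the 1,3-dioxolan-2-yl member, +19.7 kcal/mol for the 3-cyanophenyl member; that takes the difference from +7.4 kcal/mol to +6.2 kcal/mol: a change of 1.2 kcal/mol.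

From 461 reactions of this class 566 pairs were formed and counted: a pair's difference changes by a median of 0.6 kcal/mol, against 18.9 kcal/mol for a reaction energy alone, both as sizes; in eight pairs out of ten the change is 1.3 kcal/mol or less; of 435 pairs with a lower member at B3LYP-D3(BJ)/def2-SVP, that member is still the lower at B3LYP-D3(BJ)/def2-TZVP in 389, the other one in none, and the call is too close in 46; that count includes this pair.

In the case of one more pair from this class, take the difference as it stands at B3LYP-D3(BJ)/def2-SVP and use that value at B3LYP-D3(BJ)/def2-TZVP: eight pairs out of ten stay within 1.3 kcal/mol; the lower member stays the lower in 389 of 435 pairs that can be ranked; the 0.6 kcal/mol of a difference compares with 18.9 kcal/mol for a reaction energy on its own: at least double; what is measured is the change of level, not the error of either level.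

This pair's own difference changes by 1.2 kcal/mol between the two settings, within the rule's 1.3 kcal/mol; at B3LYP-D3(BJ)/def2-SVP as at B3LYP-D3(BJ)/def2-TZVP, the lower reaction energy belongs to the 1,3-dioxolan-2-yl member.

How often such an estimate holds was counted on some computed cases of the class; for further cases it may hold less often.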